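In `CC(C)C[CH:7]1[CH:1]=[CH:4][CH:9]=[CH:8]1` a five-membered carbon ring carries an isobutyl group on C7, the only ring carbon with four single bonds. C7 also bears the hydrogen H7. Its two ring neighbours, C1 and C8, each open a double bond, C1-C4 on one side and C9-C8 on the other, and C4-C9 is the single bond between them. In the product `CC(C)C[C:7]1=[CH:1][CH:4]=[CH:9][CH2:8]1` the hydrogen sits on C8. H7-C7 breaks and H7-C8 forms. C7-C1 rises to a double bond and so does C4-C9. C1-C4 drops to a single bond and so does C9-C8. The isobutyl group now stands on a doubly bonded carbon, and C8 has become a methylene position.

From the structures one would expect a shift of the hydrogen across the ring in a cyclic array of six electrons. The forecaster reasoned that the small, rigid ring keeps the two termini close, so that the geometric cost of the transfer should stay small. It reasoned that the alkyl group on C7 would change the transfer little, since the hydrogen was pictured as moving as a neutral atom. For the energy of reaction, the forecaster argued that an alkyl group on a double bond should stabilise it, so the product was expected to lie somewhat below the reactant.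

A convention comes before any number: the level is ωB97M-V/def2-TZVP//B3LYP-D3(BJ)/def2-SVP in the gas phase and the energies are given in electronic energy, unless something else is named; a barrier is counted from the reactant at its lowest located minimum. For the climb to the saddle point the calculation finds a barrier in electronic energy above the reactant at its lowest located minimum at ωB97M-V/def2-TZVP//B3LYP-D3(BJ)/def2-SVP in the gas phase that comes to 23.6 kcal/mol. On the height of this climb, the blind forecast of 26.0 kcal/mol for the barrier in electronic energy above the reactant at its lowest located minimum at ωB97M-V/def2-TZVP//B3LYP-D3(BJ)/def2-SVP in the gas phase was 2.4 kcal/mol too high. The blind forecast of -2.0 kcal/mol for the reaction energy in electronic energy between the separate, relaxed molecules of the two sides at ωB97M-V/def2-TZVP//B3LYP-D3(BJ)/def2-SVP in the gas phase was 1.5 kcal/mol too high, which counts as a hit.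

The same saddle point can be quoted in other kinds of energy. With the vibrations counted in, going from electronic energy to electronic energy with zero-point energy at B3LYP-D3(BJ)/def2-SVP in the gas phase lowers the barrier, counted from the reactant at its lowest located minimum, by 2.3 kcal/mol. One kind further, going from electronic energy to enthalpy at B3LYP-D3(BJ)/def2-SVP in the gas phase lowers the barrier, counted from the reactant at its lowest located minimum, by 2.5 kcal/mol. With the harmonic entropy included, the saddle point stands at a barrier in free energy (harmonic, 1 atm) above the reactant at its lowest located minimum at ωB97M-V/def2-TZVP//B3LYP-D3(BJ)/def2-SVP in the gas phase that comes to 21.6 kcal/mol. In the treatment of low modes after Grimme, the entropy of each vibration lies between that of a harmonic oscillator and that of a free rotor, closer to the rotor the softer the vibration, while zero-point energy and enthalpy stay harmonic. Treated in this way, the step has a barrier in free energy (low modes after Grimme, 1 atm) above the reactant at its lowest located minimum at ωB97M-V/def2-TZVP//B3LYP-D3(BJ)/def2-SVP in the gas phase that comes to 21.6 kcal/mol. At the other standard state the computed value is a barrier in free energy (low modes after Grimme, 1 M) above the reactant at its lowest located minimum at ωB97M-V/def2-TZVP//B3LYP-D3(BJ)/def2-SVP in the gas phase that comes to 21.6 kcal/mol.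

The starting point of the count is a separate matter. Followed back from the saddle point, the path ends in a minimum of its own, and from there the optimised structures yield a barrier in electronic energy above the minimum at the reactant end of the path at ωB97M-V/def2-TZVP//B3LYP-D3(BJ)/def2-SVP in the gas phase that comes to 22.7 kcal/mol.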